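Bonds to make and break in `C[SiH:3](C)[CH2:1]/[CH:8]=[CH:4]/c1ccc(F)cc1>>C[SiH:3](C)[C@@H:4](c1ccc(F)cc1)[CH:8]=[CH2:1]`: Si3-C4 forms and Si3-C1 breaks, which carries the silicon from one end of a three-carbon chain to the other. Note to self on the reactant: it is an allylsilane, and the chain runs C1, C8, C4, with the double bond drawn between C8 and C4 and E geometry as drawn. Si3 sits on C1, the methylene end of the chain, and bears two methyl groups and one hydrogen. C8, in the middle, carries one hydrogen. C4, at the far end from silicon, carries one hydrogen and a phenyl ring with fluorine in the para position. The double bond shifts along the chain as the silicon travels: C1-C8 rises to a double bond and C8-C4 drops to a single bond. New in the product: C1 is now the methylene end of a vinyl group, and C4 now bears Si3 beside its aryl ring and hydrogen, which makes C4 a stereocentre, drawn as one configuration.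

For this reaction's class there is a card (the numbers of one class's reactions, counted together), made from 33 reactions that we computed ourselves; as drawn, each is a 1,3-silyl shift of an allylsilane; without exception they start from an (E)- or (Z)-3-substituted allylsilane with three hydrogens on silicon, an (E)-3-substituted allyldimethylsilane, or an (E)-crotylsilane with two hydrogens and an aryl or tert-butyl group on silicon. The level is ωB97M-V/def2-TZVP//B3LYP-D3(BJ)/def2-SVP in the gas phase, the energies are electronic, and a barrier counts from the minimum at the reactant end of the path. Half of the card's barriers lie under 47.1 kcal/mol, half over it; the middle eight tenths reach from 45.4 kcal/mol to 49.9 kcal/mol. As an estimate for a member left out, the median of the others has a mean absolute error of 1.8 kcal/mol; for 76% of the members it lies within two kcal/mol. Made without this reaction, the estimate is 47.0 kcal/mol. Computed, this reaction's barrier comes to 47.9 kcal/mol. Against the card's middle eight tenths this barrier lies inside the span. Estimate and calculation lie 0.9 kcal/mol apart, the estimate too low; on the mean the card errs by 1.8 kcal/mol, so this miss is the smaller. At the saddle point, in eight of ten of the card's reactions Si3-C4 measures between 2.29 Å and 2.40 Å; the card's estimate is 2.36 Å, the calculated length 2.40 Å; in eight of ten of the card's reactions Si3-C1 measures between 2.33 Å and 2.49 Å; the card's estimate is 2.37 Å, the calculated length 2.46 Å.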